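Let us begin with what the forecaster could see, and what it could not. It had the structures, the bonds that change and the question, and you get the same view. It had no energy, no distance and no bond order to lean on. The step as drawn: `C[B:5](C)[CH2:7][C:9](CC#N)=[O:1]>>C[B:5](C)[O:1][C:9](CC#N)=[CH2:7]`. As drawn, from left to right, this step is a 1,3-shift of boron from carbon to oxygen in an alpha-boryl ketone.

Read the left side with me. B5 carries two methyl groups and is bonded to C7. C7 is a methylene carbon joined to C9, and C9 is the carbonyl carbon, double-bonded to O1. The other substituent on C9 is a methylene that carries the cyano group. Now the right side. B5 still has its two methyl groups, but it is bonded to O1, and C7 has become a methylene end, double-bonded to C9. What has to change? B5-O1 forms and B5-C7 breaks. In the same step C7-C9 rises to a double bond and C9-O1 drops to a single bond.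

What would you say from these drawings alone? The forecaster reasoned that a boron-oxygen bond would be far stronger than a boron-carbon bond. It thought the empty orbital on boron would be ready to accept the oxygen lone pair. The forecaster expected a strongly exothermic step. The forecaster judged that the cyano group would change the barrier only slightly. From all this the forecaster inferred a figure for the barrier. The forecaster pictured B5-C7 stretched well beyond a normal single bond at the transition state. It expected B5-O1 to be partly formed and somewhat longer than a finished bond. The forecaster concluded that these balanced partial bonds would make the transition state central.

Now open the calculation, and take its convention with you: energies are given in electronic energy at ωB97M-V/def2-TZVP//B3LYP-D3(BJ)/def2-SVP in the gas phase, unless something else is named, and a barrier is counted from the reactant at its lowest located minimum. So how high is the climb? The calculation gives a 13.4 kcal/mol barrier in electronic energy above the reactant at its lowest located minimum at ωB97M-V/def2-TZVP//B3LYP-D3(BJ)/def2-SVP in the gas phase. The blind forecast of 12.0 kcal/mol for the barrier in electronic energy above the reactant at its lowest located minimum at ωB97M-V/def2-TZVP//B3LYP-D3(BJ)/def2-SVP in the gas phase came out 1.4 kcal/mol too low, which counts as a hit. And the step as a whole? It comes with a reaction energy in electronic energy between the separate, relaxed molecules of the two sides at ωB97M-V/def2-TZVP//B3LYP-D3(BJ)/def2-SVP in the gas phase that comes to -15.4 kcal/mol.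

Turn to the geometry, one bond at a time, and take the bond that breaks. The path opens with a B5-C7 distance of 1.60 Å at the reactant end of the path, and next comes a B5-C7 distance of 1.85 Å at the transition state. The forecast of 2.05 Å for B5-C7 came out 0.20 Å too long. What of the bond that forms? Its finished form has a B5-O1 distance of 1.38 Å at the product end of the path, set against a B5-O1 distance of 1.61 Å at the transition state. The forecast of 1.75 Å for B5-O1 came out 0.14 Å too long, which counts as a hit.

How far has each bond travelled by then? The charges are IAO charges and the bond orders are of Wiberg's kind, in the IAO basis, at B3LYP-D3(BJ)/def2-SVP. Boron's two bonds stand at a bond order of 0.66 for B5-O1 at the transition state and a bond order of 0.59 for B5-C7. Away from boron you read a bond order of 1.30 for C7-C9 and a bond order of 1.40 for C9-O1. What about the atoms? Boron opens with a charge of 0.37 e on B5 at the reactant end of the path, and then comes a charge of 0.32 e on B5 at the transition state. For oxygen the pair is a charge of -0.39 e on O1 at the reactant end of the path and a charge of -0.35 e on O1 at the transition state. On C7 you find a charge of -0.44 e on C7 at the reactant end of the path and a charge of -0.43 e on C7 at the transition state.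

Now put the bond orders on a common scale. B5-O1 has made 55% of its change in bond order, and B5-C7 has made 39% of its change in bond order. On average the two forming and breaking bonds stand at 47% of their change in bond order. Set side by side, the two bonds give a synchronicity of 0.83 at the transition state. At the transition state, B5-O1 is further along than B5-C7. Along the path the bonds change in one stage. Where, then, does the saddle point sit? The blind forecast that the transition state would be central holds: the saddle point is central.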